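Look at the board and begin with what sits on the reacting atoms: `C/[CH:7]=[CH:3]\Cl.Clc1ccc([C:8](=[O:2])[O:9][OH:10])cc1>>C[C@@H:7]1[C@H:3](Cl)[O:10]1.Clc1ccc([C:8]([OH:2])=[O:9])cc1`. This is the 4-chlorophenyl member. In the alkene `C/[CH:7]=[CH:3]\Cl`, C7 bears a methyl group, C3 bears a chlorine, and each of the two also bears one hydrogen. In the peroxy acid `[O:2]=[C:8]([O:9][OH:10])c1ccc(Cl)cc1`, O10 bears H10 and is joined to O9, O9 is joined to C8, and C8 bears the carbonyl oxygen O2 along with the 4-chlorophenyl ring.

Can you see what has to happen? O10 ends up bound to both alkene carbons: C7-O10 forms, C3-O10 forms, and O10-O9 breaks. H10 has to move as well: O10-H10 breaks and H10-O2 forms. Count them: three bonds form and two break. Look also at the bonds that stay: C7-C3 drops to a single bond, O9-C8 rises to a double bond, and C8-O2 drops to a single bond. What comes out is the three-membered ring `C[C@H]1O[C@H]1Cl`, with one oxygen in it, and the acid `O=C(O)c1ccc(Cl)cc1`.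

Now, what differs from member to member? The alkene stays the same, and the reacting atoms carry the same labels throughout. The one thing that varies is the group on C8. In the 4-chlorophenyl member, the chlorine on that ring stands para to the carbon bound to C8. The 4-cyanophenyl member, `N#Cc1ccc([C:8](=[O:2])[O:9][OH:10])cc1`, has a cyano group at that same place. The 3-cyanophenyl member, `N#Cc1cccc([C:8](=[O:2])[O:9][OH:10])c1`, has its cyano group at a meta position. The 3,5-difluorophenyl member, `[O:2]=[C:8]([O:9][OH:10])c1cc(F)cc(F)c1`, has a fluorine at each of the two meta positions. You can sort these two ways. By place, there is a para pair and a meta pair. By group, the two cyano members belong side by side. In all four, the varied atoms stand on the ring, and C8 lies between that ring and O9.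

How high is the climb, then, and how much does it vary? Before any energy, the ground rules: here the level is ωB97M-V/def2-TZVP//B3LYP-D3(BJ)/def2-SVP in the gas phase, energies are told in electronic energy and a barrier is measured from the separated molecules, save where something else is named. Take the para pair: the barrier in electronic energy above the separated molecules at ωB97M-V/def2-TZVP//B3LYP-D3(BJ)/def2-SVP in the gas phase for the 4-cyanophenyl member, 23.7 kcal/mol, is lower than that for the 4-chlorophenyl member, 25.0 kcal/mol. And the meta pair? The barrier in electronic energy above the separated molecules at ωB97M-V/def2-TZVP//B3LYP-D3(BJ)/def2-SVP in the gas phase for the 3-cyanophenyl member, 23.6 kcal/mol, and that for the 3,5-difluorophenyl member, 24.0 kcal/mol, are about the same. Across all four, the calculation finds a range of 1.4 kcal/mol between the lowest and the highest value of the barrier in electronic energy above the separated molecules at ωB97M-V/def2-TZVP//B3LYP-D3(BJ)/def2-SVP in the gas phase in the series. Beside it stands a range of 1.3 kcal/mol between the lowest and the highest value of the barrier in electronic energy above the separated molecules at B3LYP-D3(BJ)/def2-SVP in the gas phase in the series.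

What else changes from one member to the next? Take one quantity at a time, and begin with the reaction energy. The four line up, in rising order of the reaction energy in electronic energy between the separate, relaxed molecules of the two sides at ωB97M-V/def2-TZVP//B3LYP-D3(BJ)/def2-SVP in the gas phase: the 3-cyanophenyl member, -52.4 kcal/mol, and the 4-cyanophenyl member, -52.2 kcal/mol, and the 3,5-difluorophenyl member, -52.1 kcal/mol, and the 4-chlorophenyl member, -51.8 kcal/mol, about the same.

Next, turn to the saddle point itself, and to how far each bond has travelled on the way there. One convention is needed for that: the bond orders are of Wiberg's kind, in the IAO basis, at B3LYP-D3(BJ)/def2-SVP. Where on the path does the transition state stand? The transition state is early in all four members. How far have the bonds come? On average the several forming and breaking bonds stand at 28% of their change in bond order at the transition state of the 4-chlorophenyl member. Compare the meta cyano case: on average the several forming and breaking bonds stand at 27% of their change in bond order at the transition state of the 3-cyanophenyl member.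

How evenly do the bonds change? The optimised structures have a synchronicity of 0.69 at the transition state of the 4-chlorophenyl member and a synchronicity of 0.69 at the transition state of the 4-cyanophenyl member. For the meta pair, the values are a synchronicity of 0.69 at the transition state of the 3-cyanophenyl member and a synchronicity of 0.68 at the transition state of the 3,5-difluorophenyl member.

Now look at actual distances, one member from each pair. The 4-chlorophenyl saddle point has 1.95 Å for C7-O10 and 2.20 Å for C3-O10 and 1.61 Å for H10-O2 and 1.02 Å for O10-H10 and 1.85 Å for O10-O9 at the transition state of the 4-chlorophenyl member. The 3,5-difluorophenyl saddle point has 1.97 Å for C7-O10 and 2.19 Å for C3-O10 and 1.63 Å for H10-O2 and 1.01 Å for O10-H10 and 1.85 Å for O10-O9 at the transition state of the 3,5-difluorophenyl member.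

What about the two bonds that O10 is making to the alkene? C3-O10 at the transition state of the 4-cyanophenyl member, 2.21 Å, is longer than C7-O10, 1.96 Å. And where is H10 at this point? O10-H10 at the transition state of the 3-cyanophenyl member, 1.01 Å, is shorter than H10-O2, 1.64 Å.

Which bonds have moved on, and which are still waiting? Stay with the 4-chlorophenyl member for a moment: at the transition state of the 4-chlorophenyl member, C3-O10 is less advanced than O10-O9. Its hydrogen transfer is worth a look too: at the transition state of the 4-chlorophenyl member, H10-O2 and O10-H10 are about equally far along. Finish with the peroxide bond in the 3-cyanophenyl member: at the transition state of the 3-cyanophenyl member, H10-O2 is less advanced than O10-O9.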